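`COC(=O)[C:1]1=[C:3](C(=O)N(C)C)[N:2](C)[C:10](=[O:9])[C:4]1=[O:8]`

The bonds that have to break are N2-C10 and C10-C4, the two ring bonds on C10, in this reaction: `COC(=O)[C:1]1=[C:3](C(=O)N(C)C)[N:2](C)[C:10](=[O:9])[C:4]1=[O:8]>>COC(=O)[C:1](/[C:3](C(=O)N(C)C)=[N:2]/C)=[C:4]=[O:8].[C-:10]#[O+:9]`. As drawn, from left to right, this step is a loss of carbon monoxide from a pyrrole-2,3-dione to an imidoylketene. The reactant is a five-membered ring of one nitrogen and four carbons. Going round it from the nitrogen, N2 carries a methyl group and is bonded to C3 and C10. C3 carries the dimethylamide group and is joined by a double bond to C1, which carries the methyl ester group. C1 is bonded to C4, a ring carbonyl carbon with O8 on it, and C4 is bonded to C10, the neighbouring ring carbonyl carbon with O9 on it. The two carbonyl carbons therefore sit side by side, and C10 stands between N2 and C4. No bond has to form between atoms that start apart: each bond to be made is a bond already present that gains order. C10 leaves with O9 as carbon monoxide, with C10-O9 as its triple bond. The other product is an open chain with no ring left. In it, N2-C3 rises to a double bond, and N2 is now an imine nitrogen still bearing its methyl group. C1-C3 drops to a single bond. C4-C1 rises to a double bond, and C4 is now the ketene carbon between C1 and O8. C3 keeps the dimethylamide group, and C1 keeps the methyl ester group. Geometries from B3LYP-D3(BJ)/def2-SVP; on them electronic energies in the gas phase, barriers from the reactant at its lowest located minimum. The barrier of this step: 44.0 kcal/mol at B3LYP-D3(BJ)/def2-SVP; 38.8 kcal/mol at B3LYP-D3(BJ)/def2-TZVP; the move, -5.2 kcal/mol. The class's own record, 84 steps computed alike: a median move of -4.9 kcal/mol, eight of ten from -5.8 kcal/mol to -4.6 kcal/mol: this step lies inside that span. In eight of ten or more of these steps the class's median, added to the barrier at B3LYP-D3(BJ)/def2-SVP, gave the barrier at B3LYP-D3(BJ)/def2-TZVP to within 0.9 kcal/mol: on a next step of the class computed alike allow for that much. Held against this step: the sum, 39.1 kcal/mol, lies 0.3 kcal/mol from the barrier at B3LYP-D3(BJ)/def2-TZVP, 38.8 kcal/mol: inside the allowance.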